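What does one methyl group do when it sits directly on an atom that is about to gain a bond? Let's work it out from the drawings, and you will see the answer arrive in pieces. Here is the methyl member: `C[C:6]#[N+:5][CH2-:8].C1COC([C:2]#[N:7])O1>>C[C:6]1=[N:5][CH2:8][N:7]=[C:2]1C1OCCO1`. And here is the hydrogen member: `[CH:6]#[N+:5][CH2-:8].C1COC([C:2]#[N:7])O1>>C1COC([C:2]2=[N:7][CH2:8][N:5]=[CH:6]2)O1`.

Read the methyl case with me. One partner is `[CH2-:8][N+:5]#[C:6]C`, where C6 is triple-bonded to N5, N5 bears a positive formal charge, and C8 is a methylene end with a negative formal charge. The hydrogen member has `[CH:6]#[N+:5][CH2-:8]` in its place. The second partner, `[N:7]#[C:2]C1OCCO1`, is common to both reactions, and its cyano group holds C2 and N7. What must happen? Two bonds form, C6-C2 and C8-N7, so a ring closes through N5. Now find the change: the group on C6 is a methyl group in one member and a hydrogen in the other. It stands on an atom that gains a bond.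

That leaves you with three questions. What happens to the barrier? Which new bond differs between the two transition states? What charge sits on C6?

Take the energies now. The level is ωB97M-V/def2-TZVP//B3LYP-D3(BJ)/def2-SVP in the gas phase and the energies are given in electronic energy, unless something else is named; a barrier is counted from the separated molecules. For this pair of reactions, the calculation tells us that going from the hydrogen member to the methyl member lowers the barrier in electronic energy above the separated molecules at ωB97M-V/def2-TZVP//B3LYP-D3(BJ)/def2-SVP in the gas phase by 1.9 kcal/mol, from 5.1 kcal/mol to 3.2 kcal/mol.

Next, open up the two transition states. By bond order is meant the Wiberg bond order in the IAO basis, by charge the IAO charge, at B3LYP-D3(BJ)/def2-SVP. Begin at the changed atom, with C6-C2, and include the two atoms of the cyano group. Here, the two members are about the same in the C6-C2 distance, the charge on C2 and the charge on N7, all at the transition state. Now move to the methylene end and the bond C8-N7. In the optimised structures, C8-N7 at the transition state of the hydrogen member, 2.48 Å, is shorter than that bond at the transition state of the methyl member, 2.56 Å. And what about the carbon that carries the group? At C6, the charge on C6 at the transition state of the hydrogen member, -0.12 e, is more negative than that at the transition state of the methyl member, 0.04 e. Turn to C8, and you find a charge of -0.16 e on C8 at the transition state of the hydrogen member and a charge of -0.18 e on C8 at the transition state of the methyl member. As for the position along the path, the transition state is early in both members.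

Where does each step end? The calculation has it that the reaction energy in electronic energy between the separate, relaxed molecules of the two sides at ωB97M-V/def2-TZVP//B3LYP-D3(BJ)/def2-SVP in the gas phase for the methyl member, -70.8 kcal/mol, is lower than that for the hydrogen member, -67.7 kcal/mol. It also offers a second pair of barriers, and in that pair the barrier in electronic energy above the separated molecules at B3LYP-D3(BJ)/def2-SVP in the gas phase for the methyl member, -0.3 kcal/mol, is lower than that for the hydrogen member, 2.4 kcal/mol.

Now put the two side by side: what goes with the barrier among the distances at the transition state?

In this pair the lower barrier in electronic energy above the separated molecules at ωB97M-V/def2-TZVP//B3LYP-D3(BJ)/def2-SVP in the gas phase goes with the longer C8-N7 distance at the transition state.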